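In `C[C:2]#[CH:9].C[BH:4]C>>C/[CH:2]=[CH:9]/[B:4](C)C` the bonds to make are C9-B4 and C2-H4, and the bond to break is B4-H4. The step drawn here, read from left to right, is a hydroboration of an alkyne by a free monomeric borane, boron and hydrogen adding to one side over four centres. On the left stand two molecules. One is propyne: C9 is the end carbon of the triple bond and carries one hydrogen, and C2 carries the methyl group. The other is dimethylborane, where B4 holds two methyl groups and H4. C9-C2 is drawn triple on the left and double on the right. The right side is one molecule, an alkenylborane. In it C9 carries boron and one hydrogen, and C2 carries the former H4 and the methyl group. As drawn, the methyl group on C2 and the boron on C9 lie on opposite sides of the double bond. The two levels differ in how the energy is computed, not in the structures: the geometries are those of B3LYP-D3(BJ)/def2-SVP; each reaction energy is taken between the separate, relaxed molecules of the two sides; the comparison is of electronic energies in the gas phase. For this step the calculation gives a reaction energy of -53.4 kcal/mol at B3LYP-D3(BJ)/def2-SVP and of -49.3 kcal/mol at B3LYP-D3(BJ)/def2-TZVP, a shift of +4.1 kcal/mol. In this class, with 104 steps counted, the median shift is +4.4 kcal/mol and eight of ten fall between +4.0 kcal/mol and +5.3 kcal/mol; among those counted, this step lies inside that span. As to a further step of the class, the class's rule gives that step's reaction energy at B3LYP-D3(BJ)/def2-TZVP as the one at B3LYP-D3(BJ)/def2-SVP plus 4.4 kcal/mol; 0.9 kcal/mol is the margin, as far as that span reaches from the median; what the margin covers is the shift's spread among the counted steps, not the error of either level. For this step the rule yields -53.4 kcal/mol plus 4.4 kcal/mol, that is -49.0 kcal/mol; the value computed at B3LYP-D3(BJ)/def2-TZVP is -49.3 kcal/mol, 0.3 kcal/mol away, inside the margin.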